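`CC(=O)[C:11]1=[CH:12]C(=O)C=CC1=O.C[C:7](=[O:1])[O:5][OH:2]`
`CC(=O)C1=CC(=O)[CH:10]=[CH:3]C1=O.C[C:7](=[O:1])[O:5][OH:2]`

The six-membered ring of `CC(=O)C1=CC(=O)C=CC1=O` holds two ring carbonyl groups and two carbon-carbon double bonds, and the drawing alone shows what sits on each of these. In one double bond, C11 carries an acetyl group and is bonded to a ring carbonyl carbon, while its partner C12 carries a hydrogen and is bonded to the other ring carbonyl carbon. In the second double bond, C10 and C3 each carry a hydrogen, and each is bonded to one ring carbonyl carbon. The acetyl group stands on neither of these two atoms. In the peracid `C[C:7](=[O:1])[O:5][OH:2]`, O2 carries H2 and is bonded to O5, and O5 is bonded to C7, which carries the carbonyl oxygen O1.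

The fork lies in the choice of double bond. Path 1 is drawn as `CC(=O)[C:11]1=[CH:12]C(=O)C=CC1=O.C[C:7](=[O:1])[O:5][OH:2]>>CC(=O)[C@:11]12C(=O)C=CC(=O)[C@H:12]1[O:2]2.C[C:7]([OH:1])=[O:5]`, and path 2 as `CC(=O)C1=CC(=O)[CH:10]=[CH:3]C1=O.C[C:7](=[O:1])[O:5][OH:2]>>CC(=O)C1=CC(=O)[C@@H:10]2[C@H:3](C1=O)[O:2]2.C[C:7]([OH:1])=[O:5]`. In path 1, O2 forms new bonds to C11 and C12, and C11-C12 drops to a single bond. In path 2, O2 forms new bonds to C10 and C3, and C10-C3 drops to a single bond. The peracid undergoes the same changes on both paths: O2-O5 and O2-H2 break, H2-O1 forms, O5-C7 rises to a double bond and C7-O1 drops to a single bond. The products are `CC(=O)[C@@]12O[C@@H]1C(=O)C=CC2=O` on path 1 and `CC(=O)C1=CC(=O)[C@H]2O[C@H]2C1=O` on path 2, each with acetic acid, `CC(=O)O`.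

The forecaster pictured an electrophilic oxygen transfer with the ring double bond as the nucleophile. The forecaster reasoned that both double bonds would be deactivated by their flanking ring carbonyls. It reasoned that the acetyl group on C11 would draw further electron density out of C11-C12 and would hinder the approach of the peracid. The forecaster expected that path 2 would have the lower barrier.

What follows is electronic energy at ωB97M-V/def2-TZVP on geometries from B3LYP-D3(BJ)/def2-SVP in the gas phase, with each barrier counted from the separated molecules, wherever nothing else is named. The blind forecast that path 2 would have the lower barrier does not hold: the barrier in electronic energy above the separated molecules at ωB97M-V/def2-TZVP//B3LYP-D3(BJ)/def2-SVP in the gas phase on path 2, 29.1 kcal/mol, and that on path 1, 29.9 kcal/mol, are about the same. Set side by side, the barrier in electronic energy above the separated molecules at ωB97M-V/def2-TZVP//B3LYP-D3(BJ)/def2-SVP in the gas phase of path 1 and that of path 2 lie 0.8 kcal/mol apart, which counts as about the same, and path 2 and path 1 lie too close to name a winner. For the change from the reactants to each pair of products, the reaction energy in electronic energy between the separate, relaxed molecules of the two sides at ωB97M-V/def2-TZVP//B3LYP-D3(BJ)/def2-SVP in the gas phase on path 2, -44.6 kcal/mol, and that on path 1, -43.7 kcal/mol, are about the same.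

The two transition states can still be told apart by the state of their bonds. The bond orders are of Wiberg's kind, in the IAO basis, at B3LYP-D3(BJ)/def2-SVP. The transition state is early in both paths. The transition state of path 1 has the s-cis shape: the oxygen of the carbonyl group on C11 lies on the same side of its bond to C11 as the double bond C11-C12.

On path 1, O2 meets two ring carbons: C11-O2 stands at 25% of its change in bond order at the transition state of path 1, while C12-O2 stands at 53% of its change in bond order. At the transition state of path 1, C11-O2 is less advanced than C12-O2. For the peroxide bond, O2-O5 stands at 44% of its change in bond order at the transition state of path 1. The bonds to H2 complete the set: H2-O1 stands at 14% of its change in bond order, and O2-H2 stands at 14% of its change in bond order. H2-O1 and O2-H2 are about equally far along at the transition state of path 1.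

Path 2 shows its own distribution: C10-O2 stands at 37% of its change in bond order at the transition state of path 2, and C3-O2 stands at 43% of its change in bond order. For its peroxide bond, O2-O5 stands at 51% of its change in bond order. At H2, H2-O1 stands at 26% of its change in bond order, and O2-H2 stands at 25% of its change in bond order. At the transition state of path 2, O2-H2 is less advanced than O2-O5.

Placing the two transition states next to each other, the mean share of their change in bond order that the several forming and breaking bonds have made at the transition state of path 2, 36%, is larger than that at the transition state of path 1, 30%. On synchronicity, the synchronicity at the transition state of path 1, 0.69, is smaller than that at the transition state of path 2, 0.85. Bond by bond, the share of its change in bond order that O2-O5 has made at the transition state of path 1, 44%, is smaller than that at the transition state of path 2, 51%, and the share of its change in bond order that H2-O1 has made at the transition state of path 2, 26%, is larger than that at the transition state of path 1, 14%.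

A second pair of barriers closes the comparison: the barrier in electronic energy above the separated molecules at B3LYP-D3(BJ)/def2-SVP in the gas phase on path 1, 16.2 kcal/mol, is lower than that on path 2, 17.4 kcal/mol.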